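Stand with me at the reactant end of the path and take the two molecules as they are drawn, side by side on the board. Here is the whole step, with the reacting atoms labelled: `C/[C:7](C(=O)C(F)(F)F)=[S+:2]\[O-:9].c1coc([C:1]#[CH:6])n1>>C[C@:7]1(C(=O)C(F)(F)F)[S:2][O:9][CH:6]=[C:1]1c1ncco1`. The step drawn here, read from left to right, is a 1,3-dipolar cycloaddition of a sulfine (a thiocarbonyl oxide) to an alkyne. This sulfine has two forms, and this step starts from the one with the larger group on carbon across from the oxygen; its barrier and reaction energy count from that form alone.

Start with the left-hand molecule, `C/[C:7](=[S+:2]\[O-:9])C(=O)C(F)(F)F`. You will see C7 carrying a methyl group and a carbonyl group, and that carbonyl carbon in turn carries a trifluoromethyl group. C7 is double-bonded to S2, S2 bears a formal positive charge, and O9, bound to S2, bears a formal negative charge. That gives you a chain of three atoms, C7, S2 and O9, whose two ends are C7 and O9.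

Now the right-hand molecule, `[CH:6]#[C:1]c1ncco1`. Its C1 and C6 are joined by a triple bond. C6 carries one hydrogen, and C1 is attached to a five-membered ring that holds one oxygen and one nitrogen, at the ring carbon between those two atoms.

Put the two drawings next to each other and read off what has to change. Two bonds form: C7-C1 and O9-C6. C7 is joined to C1 and O9 to C6, so a new ring closes, and on the right of the arrow you can count its five members: C7, S2, O9, C6 and C1. C7-S2 drops to a single bond. C1-C6, triple on the left, is drawn double on the right. The formal charges on S2 and O9 are gone from the right-hand drawing, and C7 now carries four single bonds: to the methyl group, to the carbonyl group, to S2 and to C1.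

You need two conventions for the walk along the path. Unless the sentence names something else, read every energy as electronic energy at B3LYP-D3(BJ)/def2-SVP in the gas phase and every barrier as measured from the complex of the two partners. Bond orders are Wiberg bond orders in the IAO basis and charges are IAO charges. The path has a single stage.

Walking from the reactant end, keep your eye on two pairs of atoms, C7 with C1 and O9 with C6. 2% of the way along the stretch of the path in which the bonds change, the electronic energy at B3LYP-D3(BJ)/def2-SVP in the gas phase lies 12.1 kcal/mol above the complex of the two partners; C7-C1 measures 2.67 Å (bond order 0.05), O9-C6 measures 2.42 Å (0.07).

Where does the transition state lie? The transition state is reached at 41% of the stretch of the path in which the bonds change. How high does it stand? The calculation gives a barrier of 22.1 kcal/mol above the complex of the two partners, in electronic energy at B3LYP-D3(BJ)/def2-SVP in the gas phase. Beside it stands a barrier of 28.9 kcal/mol above the complex of the two partners, in electronic energy at ωB97M-V/def2-TZVP//B3LYP-D3(BJ)/def2-SVP in the gas phase. How much of their change have the two forming bonds made at the transition state? At the transition state the two forming bonds stand, on average, at 32% of their change in bond order; under 40% counts as early and over 60% as late, so it is early; the per cent of the stretch measures something else, the place on the way.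

Now turn back to C7-C1 and O9-C6 on the product side of the saddle point. 50% of the way along the stretch of the path in which the bonds change, the electronic energy at B3LYP-D3(BJ)/def2-SVP in the gas phase lies 20.6 kcal/mol above the complex of the two partners; C7-C1 measures 2.19 Å (bond order 0.42), O9-C6 measures 1.91 Å (0.51). The point at 50% of that stretch is not the path's end: its energy stands 74.6 kcal/mol above the minimum at the product end of the path. The step as a whole carries a reaction energy of -54.0 kcal/mol between the minima at the two ends of the path, in electronic energy at B3LYP-D3(BJ)/def2-SVP in the gas phase. The def2-SVP basis is too small for the bonds of oxidised sulfur. On the same geometries the more reliable ωB97M-V/def2-TZVP gives this step a reaction energy of -47.6 kcal/mol.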